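In `CCOC(=O)[C:3](COC/[CH:7]=[CH:2]/[CH:5]=[CH2:8])=[CH2:9]>>CCOC(=O)[C@:3]12COC[C@@H:7]1[CH:2]=[CH:5][CH2:8][CH2:9]2`, two bonds have to be made, C8-C9 and C7-C3, and no bond is drawn as breaking. C9-C3, C2-C7 and C8-C5 each drop to a single bond, and C5-C2 rises to a double bond. C3 carries the ester group and a methylene-oxygen-methylene tether that leads to C7, so C7-C3 closes a five-membered ring containing the oxygen. The atoms C3, C7, C2, C5, C8 and C9 make up a new six-membered carbon ring, and the two rings share C7-C3. The step drawn here, read from left to right, is an intramolecular Diels-Alder reaction. The saddle point and the minima on both sides were optimised at B3LYP-D3(BJ)/def2-SVP in gas phase. At the saddle point the ring fusion is trans: the two atoms on C7 and C3 that lie in neither ring are on opposite sides of their bond. The carbonyl group on C3 is s-cis. How high does the saddle point stand above the reactant, what separates the two sides of the step, and how far do these numbers differ from level to level?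

Energies are given in electronic energy at B3LYP-D3(BJ)/def2-SVP in the gas phase, unless something else is named, and a barrier is counted from the reactant at its lowest located minimum. The step has a 19.4 kcal/mol barrier in electronic energy above the reactant at its lowest located minimum at B3LYP-D3(BJ)/def2-SVP in the gas phase. Its two sides are separated by a -28.5 kcal/mol reaction energy in electronic energy between the separate, relaxed molecules of the two sides at B3LYP-D3(BJ)/def2-SVP in the gas phase. Every further level is a single point on these geometries.

The basis set stays the same for the next two levels. The first of them gives a 29.1 kcal/mol barrier in electronic energy above the reactant at its lowest located minimum at B3LYP/def2-SVP//B3LYP-D3(BJ)/def2-SVP in the gas phase and a -21.0 kcal/mol reaction energy in electronic energy between the separate, relaxed molecules of the two sides at B3LYP/def2-SVP//B3LYP-D3(BJ)/def2-SVP in the gas phase. In electronic energy in the gas phase, the change from B3LYP-D3(BJ)/def2-SVP to B3LYP/def2-SVP//B3LYP-D3(BJ)/def2-SVP raises the barrier, counted from the reactant at its lowest located minimum, by 9.6 kcal/mol. The second gives a 17.7 kcal/mol barrier in electronic energy above the reactant at its lowest located minimum at PBE0-D3(BJ)/def2-SVP//B3LYP-D3(BJ)/def2-SVP in the gas phase and a -39.1 kcal/mol reaction energy in electronic energy between the separate, relaxed molecules of the two sides at PBE0-D3(BJ)/def2-SVP//B3LYP-D3(BJ)/def2-SVP in the gas phase. In electronic energy in the gas phase, the change from B3LYP-D3(BJ)/def2-SVP to PBE0-D3(BJ)/def2-SVP//B3LYP-D3(BJ)/def2-SVP lowers the barrier, counted from the reactant at its lowest located minimum, by 1.7 kcal/mol.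

One functional with two basis sets comes next. The first of this pair gives a 22.9 kcal/mol barrier in electronic energy above the reactant at its lowest located minimum at M06-2X/6-311+G(d,p)//B3LYP-D3(BJ)/def2-SVP in the gas phase and a -30.8 kcal/mol reaction energy in electronic energy between the separate, relaxed molecules of the two sides at M06-2X/6-311+G(d,p)//B3LYP-D3(BJ)/def2-SVP in the gas phase. In electronic energy in the gas phase, the change from B3LYP-D3(BJ)/def2-SVP to M06-2X/6-311+G(d,p)//B3LYP-D3(BJ)/def2-SVP raises the barrier, counted from the reactant at its lowest located minimum, by 3.4 kcal/mol. The second of the pair gives a 24.3 kcal/mol barrier in electronic energy above the reactant at its lowest located minimum at M06-2X/def2-TZVP//B3LYP-D3(BJ)/def2-SVP in the gas phase and a -28.7 kcal/mol reaction energy in electronic energy between the separate, relaxed molecules of the two sides at M06-2X/def2-TZVP//B3LYP-D3(BJ)/def2-SVP in the gas phase. In electronic energy in the gas phase, the change from B3LYP-D3(BJ)/def2-SVP to M06-2X/def2-TZVP//B3LYP-D3(BJ)/def2-SVP raises the barrier, counted from the reactant at its lowest located minimum, by 4.8 kcal/mol.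

The remaining level shares its basis set with the first of that pair. It gives a 24.9 kcal/mol barrier in electronic energy above the reactant at its lowest located minimum at ωB97X-D/6-311+G(d,p)//B3LYP-D3(BJ)/def2-SVP in the gas phase and a -32.5 kcal/mol reaction energy in electronic energy between the separate, relaxed molecules of the two sides at ωB97X-D/6-311+G(d,p)//B3LYP-D3(BJ)/def2-SVP in the gas phase. In electronic energy in the gas phase, the change from B3LYP-D3(BJ)/def2-SVP to ωB97X-D/6-311+G(d,p)//B3LYP-D3(BJ)/def2-SVP raises the barrier, counted from the reactant at its lowest located minimum, by 5.5 kcal/mol.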